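`O=[S:4]1(=O)[CH2:9][CH:2]=[CH:1][C@@H:7]1Br`

Two bonds have to break, C9-S4 and C7-S4. C9-C2 rises to a double bond, C1-C7 rises to a double bond, and C2-C1 drops to a single bond. Look at the drawing, `O=[S:4]1(=O)[CH2:9][CH:2]=[CH:1][C@@H:7]1Br`: a five-membered ring of S4, C9, C2, C1 and C7, with the bromine on C7. What leaves? The sulfur and its two oxygens go off as `O=S=O`, and the four carbons remain as `C=C/C=C/Br`, still bearing the bromine. The saddle point of this step and the minima on both sides were optimised at B3LYP-D3(BJ)/def2-SVP, and every other level you meet today is a single point on those geometries. So what do you want to know? How high is the barrier at the geometry's own level? What does each other level do to that number? And what does the reaction energy come to at each level? One thing before any energy: what follows is electronic energy at B3LYP-D3(BJ)/def2-SVP in the gas phase wherever nothing else is named, with each barrier counted from the reactant at its lowest located minimum.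

Let us take the shifts. For your first single point, in electronic energy in the gas phase, the change from B3LYP-D3(BJ)/def2-SVP to B3LYP/def2-SVP//B3LYP-D3(BJ)/def2-SVP lowers the barrier, counted from the reactant at its lowest located minimum, by 1.1 kcal/mol. For the second, in electronic energy in the gas phase, the change from B3LYP-D3(BJ)/def2-SVP to B3LYP/6-31G(d)//B3LYP-D3(BJ)/def2-SVP raises the barrier, counted from the reactant at its lowest located minimum, by 1.7 kcal/mol. What about the third? Here, in electronic energy in the gas phase, the change from B3LYP-D3(BJ)/def2-SVP to B3LYP-D3(BJ)/6-31G(d)//B3LYP-D3(BJ)/def2-SVP raises the barrier, counted from the reactant at its lowest located minimum, by 2.8 kcal/mol. Now you leave that family of levels, and in electronic energy in the gas phase, the change from B3LYP-D3(BJ)/def2-SVP to PBE0-D3(BJ)/def2-SVP//B3LYP-D3(BJ)/def2-SVP raises the barrier, counted from the reactant at its lowest located minimum, by 6.7 kcal/mol. And the last one? For this one, in electronic energy in the gas phase, the change from B3LYP-D3(BJ)/def2-SVP to M06-2X/6-31G(d)//B3LYP-D3(BJ)/def2-SVP raises the barrier, counted from the reactant at its lowest located minimum, by 9.7 kcal/mol.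

Now for the barriers themselves, in the same order. The calculation starts you at an 18.0 kcal/mol barrier in electronic energy above the reactant at its lowest located minimum at B3LYP-D3(BJ)/def2-SVP in the gas phase. Your first single point carries a 16.8 kcal/mol barrier in electronic energy above the reactant at its lowest located minimum at B3LYP/def2-SVP//B3LYP-D3(BJ)/def2-SVP in the gas phase. The second carries a 19.6 kcal/mol barrier in electronic energy above the reactant at its lowest located minimum at B3LYP/6-31G(d)//B3LYP-D3(BJ)/def2-SVP in the gas phase. The third has a 20.8 kcal/mol barrier in electronic energy above the reactant at its lowest located minimum at B3LYP-D3(BJ)/6-31G(d)//B3LYP-D3(BJ)/def2-SVP in the gas phase. The fourth comes out at a 24.7 kcal/mol barrier in electronic energy above the reactant at its lowest located minimum at PBE0-D3(BJ)/def2-SVP//B3LYP-D3(BJ)/def2-SVP in the gas phase. The last single point has a 27.6 kcal/mol barrier in electronic energy above the reactant at its lowest located minimum at M06-2X/6-31G(d)//B3LYP-D3(BJ)/def2-SVP in the gas phase.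

What about the two ends of the step? The geometry's own level has a reaction energy of 3.5 kcal/mol in electronic energy between the separate, relaxed molecules of the two sides at B3LYP-D3(BJ)/def2-SVP in the gas phase. Your first single point yields a reaction energy of -4.9 kcal/mol in electronic energy between the separate, relaxed molecules of the two sides at B3LYP/def2-SVP//B3LYP-D3(BJ)/def2-SVP in the gas phase. The second yields a reaction energy of -1.1 kcal/mol in electronic energy between the separate, relaxed molecules of the two sides at B3LYP/6-31G(d)//B3LYP-D3(BJ)/def2-SVP in the gas phase. The third has a reaction energy of 7.2 kcal/mol in electronic energy between the separate, relaxed molecules of the two sides at B3LYP-D3(BJ)/6-31G(d)//B3LYP-D3(BJ)/def2-SVP in the gas phase. The fourth has a reaction energy of 14.2 kcal/mol in electronic energy between the separate, relaxed molecules of the two sides at PBE0-D3(BJ)/def2-SVP//B3LYP-D3(BJ)/def2-SVP in the gas phase. The last single point closes the list with a reaction energy of 10.7 kcal/mol in electronic energy between the separate, relaxed molecules of the two sides at M06-2X/6-31G(d)//B3LYP-D3(BJ)/def2-SVP in the gas phase.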